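On seeing the two structures the forecaster thought that the two molecules were poorly matched. The step as drawn is `FC(F)(F)[C:7]([CH:6]=[CH2:2])=[CH2:9].CC(=O)OC[CH:5]=[O:4]>>CC(=O)OC[C@@H:5]1[CH2:9][C:7](C(F)(F)F)=[CH:6][CH2:2][O:4]1`. As drawn, from left to right, this step is a hetero-Diels-Alder reaction of a diene with a heterodienophile. Partner A is `[CH2:2]=[CH:6][C:7](=[CH2:9])C(F)(F)F`, which bears C2, C6, C7 and C9, and partner B is `CC(=O)OC[CH:5]=[O:4]`, which bears O4 and C5.

Which bonds must change? C9-C5 and C2-O4 are the two bonds that form. The product is a six-membered ring holding O4, C5, C9, C7, C6 and C2. C5-O4 drops to a single bond, C9-C7 drops to a single bond and C6-C2 drops to a single bond, while C7-C6 rises to a double bond.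

How high should the climb be? The forecaster reasoned that the trifluoromethyl group would drain electron density from the diene. It reasoned that a carbonyl group would be a reluctant partner for any diene. The forecaster concluded that neither molecule would help the other over the barrier.

Which new bond should be the shorter at the saddle point? The forecaster argued that the polarised carbonyl would make the two new bonds unequal. It reasoned that overlap should be best between the diene's lowered empty orbital and the oxygen end of the carbonyl, so that C2-O4 should be the shorter bond. The forecaster expected C9-C5 to be the longer bond since the trifluoromethyl group should depress nucleophilicity at C9.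

Where on the path should the saddle point stand? The forecaster judged that a high barrier with a modest release of energy should give a central transition state.

The climb comes first. Unless something else is named, barriers are counted from the separated molecules and given in electronic energy, in the gas phase, at ωB97M-V/def2-TZVP//B3LYP-D3(BJ)/def2-SVP. The path computed for this step runs through the exo saddle point, though the endo one is lower in energy. In the calculation, the barrier in electronic energy above the separated molecules in the gas phase, always with the saddle point and the minima on both sides as optimised at B3LYP-D3(BJ)/def2-SVP, comes to 18.5 kcal/mol at B3LYP-D3(BJ)/def2-SVP, 24.0 kcal/mol at M06-2X/6-311+G(d,p), 25.1 kcal/mol at M06-2X/def2-TZVP, 17.0 kcal/mol at PBE0-D3(BJ)/def2-SVP and 24.9 kcal/mol at ωB97M-V/def2-TZVP. The blind forecast of 29.0 kcal/mol for the barrier in electronic energy above the separated molecules at ωB97M-V/def2-TZVP//B3LYP-D3(BJ)/def2-SVP in the gas phase came out 4.1 kcal/mol too high.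

Does a surrounding medium change that climb? By the calculation, the barrier, counted from the separated molecules, rises by 1.6 kcal/mol on the way from the gas phase into the SMD (solvation model based on density) continuum model of acetonitrile, at B3LYP-D3(BJ)/def2-SVP, in electronic energy.

What is the energy balance of the whole step? The calculation has a -31.6 kcal/mol reaction energy in electronic energy between the separate, relaxed molecules of the two sides at ωB97M-V/def2-TZVP//B3LYP-D3(BJ)/def2-SVP in the gas phase.

What does it cost to bring the partners into shape? The electronic distortion energy of partner A at B3LYP-D3(BJ)/def2-SVP in the gas phase, 24.8 kcal/mol, is larger than that of partner B, 14.5 kcal/mol. Against that cost stands an electronic interaction energy of -20.9 kcal/mol between the two distorted partners at the transition state at B3LYP-D3(BJ)/def2-SVP in the gas phase.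

Which way has charge moved by the saddle point? Bond orders are Wiberg bond orders in the IAO basis and charges are IAO charges, at B3LYP-D3(BJ)/def2-SVP. Partner A has given up 0.17 e of charge at the transition state, and partner B has taken up 0.17 e of charge at the transition state.

Does the path pause on the way? The path runs in one stage. The optimised saddle point has a single imaginary frequency of 521i cm-1. Its forming bond on the carbon side shows a C9-C5 distance of 2.10 Å at the transition state. The forecast of 2.26 Å for C9-C5 came out 0.16 Å too long. On the oxygen side the structure shows a C2-O4 distance of 2.03 Å. The forecast of 2.02 Å for C2-O4 came out 0.01 Å too short, which counts as a hit. The finished ring has a C9-C5 distance of 1.53 Å at the product end of the path and a C2-O4 distance of 1.41 Å.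

How far have the two bonds come? The saddle point carries a C9-C5 bond order of 0.42 at the transition state and a C2-O4 bond order of 0.35. C9-C5 has covered 43% of the way to its product bond order, and C2-O4 has covered 36% of the way to its product bond order. On average the two forming bonds stand at 40% of their change in bond order. The blind forecast that the transition state would be central does not hold: the saddle point is early.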